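What could the forecaster see? It saw the structures, the bonds that change, the level and the medium; of the calculation's numbers it saw none. The reaction as drawn is `C1=Cc2c(ccc(c2OC)[C@H]([C:1](c2ccc(OC)c(c2)OC)=[CH2:9])O)OC1(C)C.C[N:6]([CH2:2])C>>C[N:6](C)[CH2:2][CH2:9][C:1]([C@@H](c1ccc2OC(C=Cc2c1OC)(C)C)O)c1ccc(c(c1)OC)OC`. As drawn, the step is an attack of a carbon radical on the methylene end of a vinyl arene. In the drawing, C1 carries the dimethoxyphenyl ring and the carbon with the hydroxy group, C9 is the methylene carbon, and C2 stands on N6, which bears two methyl groups. The one bond that forms is C9-C2. Two things have to be known, and no drawing supplies them: how large is the barrier, and how long is C9-C2 at the saddle?

The forecaster reasoned that the step would be clearly exothermic because the new radical at C1 would be tertiary and benzylic. It expected an early transition state. The forecaster thought that the nitrogen lone pair would make the attacking radical less reactive than a simple alkyl radical. It judged that polar assistance would be modest. The forecaster argued that the group on C1 would twist the aryl ring out of the alkene plane and raise the barrier a little. It reasoned that giving up part of the nitrogen conjugation on pyramidalising would add further to the barrier. The forecaster thought that contact between the bound partners would add only a small penalty. For the forming bond, it expected a long distance of the kind it associated with radical additions to alkenes.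

What can answer these questions?

The measure is gas-phase electronic energy, from the complex of both partners. Both energies and geometries were produced by OrbMol v2, a neural network potential.

How high, then, is the climb? The calculation yields a barrier of 6.5 kcal/mol. The blind guess of 9.0 kcal/mol for the barrier was 2.5 kcal/mol too high. One conformer and arrangement of the partners was followed, and a lower one is not ruled out.

What separates the reactants and the product in energy? The step comes with a reaction energy of -20.4 kcal/mol from one end of the path to the other.

A barrier alone says nothing about the geometry, so the bonds beside the new one need checking. For the former double bond, the optimised structures give a C9-C1 length of 1.33 Å at the reactant end, C9-C1 at 1.36 Å in the transition structure and C9-C1 at 1.49 Å in the path's last minimum. For the bond between the radical carbon and the nitrogen, they give N6-C2 at 1.38 Å at the reactant end, N6-C2 at 1.38 Å in the transition state and N6-C2 at 1.45 Å at the product end of the path.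

That leaves the new bond itself. The product carries C9-C2 at 1.55 Å at the path's end. The saddle point has a C9-C2 distance of 2.28 Å at the transition state. The forecast of 2.30 Å for C9-C2 proved 0.02 Å too long. The potential imitates ωB97M-V with def2-TZVPD.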